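Which bonds differ between the two sides of the step `C[Si](C)(C)C[C:1]#[N+:5][CH-:10]/[CH:9]=[CH:7]\[CH3:4]>>C[Si](C)(C)C/[CH:1]=[N:5]/[CH:10]=[CH:9]\[CH:7]=[CH2:4]`, and what is each molecule?

On the reactant side, C1 carries a trimethylsilylmethyl group and a triple bond to N5, while C4 is a methyl carbon on C7, with C7 doubly bonded to C9 and C9 singly bonded to C10. As drawn, from left to right, this step is a [1,6] shift of hydrogen from a methyl group, cis to the dipole on the far carbon of the vinyl group, to the nitrile carbon of a C-vinyl nitrile ylide, giving a 2-azatriene.

The reactant has a formal positive charge on N5 and a formal negative charge on C10, and C10 bears one hydrogen. Across C7-C9, C4 and C10 are drawn cis. The product is neutral, with an open chain running through C1, N5, C10, C9, C7 and C4 and holding three double bonds. H4-C1 forms and H4-C4 breaks: H4 passes from C4 to C1. C4-C7 rises to a double bond, with C4 as a methylene end. C9-C10 rises to a double bond, and C7-C9 drops to a single bond. The triple bond at the nitrile carbon is drawn as a double bond on the product side, where that carbon bears H4 and the trimethylsilylmethyl group. Across C9-C10, N5 and C7 are drawn cis. Across the carbon-nitrogen double bond, C10 stands trans to the trimethylsilylmethyl group.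

Reaction energies are differences between the reactant and the product, each at its lowest located minimum; one set of geometries, optimised at B3LYP-D3(BJ)/def2-SVP, serves both levels; the energies are electronic, in the gas phase. This step's reaction energy reads -23.0 kcal/mol at B3LYP-D3(BJ)/def2-SVP and -27.9 kcal/mol at ωB97M-V/def2-TZVP; that is a shift of -4.9 kcal/mol. Over 166 counted steps of this class, the shift has a median of -4.0 kcal/mol, eight of ten from -5.5 kcal/mol to -2.6 kcal/mol; this step, one of those counted, lies inside that span. With a further step of this class in hand, the estimate of the reaction energy at ωB97M-V/def2-TZVP is the value at B3LYP-D3(BJ)/def2-SVP less 4.0 kcal/mol, with a margin of 1.5 kcal/mol, as far as that span reaches from the median; what the margin covers is the shift's spread among the counted steps, not the error of either level. This step by the rule: -23.0 kcal/mol less 4.0 kcal/mol comes to -27.0 kcal/mol; the value computed at ωB97M-V/def2-TZVP is -27.9 kcal/mol, 0.9 kcal/mol away, inside the margin; if the 4.0 kcal/mol is left out, the gap comes to 4.9 kcal/mol.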